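Question: for the step `COc1cccc(-[n:8]2[n:5][c:6](C)[o:9][c:7]2=O)c1>>COc1cccc([N-:8][N+:5]#[C:6]C)c1.O=[C:7]=[O:9]`, which bonds change, how high is the barrier and what does the transition state look like?

The forecaster pictured a stable ring with an amide-type link from N8 to the carbonyl carbon C7 and an ester-type link from O9 to C6. It mistakenly thought that lone-pair donation into the carbonyl would strengthen both links, whereas such donation strengthens N8-C7 and C7-O9, not C6-O9.

As drawn, from left to right, this step is a loss of carbon dioxide from a 1,3,4-oxadiazol-2(3H)-one to a nitrile imine.

Read from the drawing, the ring on the left has five atoms: N8, N5, C6, O9 and C7. N8 bears the methoxyphenyl ring, C6 the methyl group and C7 the exocyclic oxygen. Two bonds break, C6-O9 and N8-C7. C7 leaves with O9 and the exocyclic oxygen as carbon dioxide, so C7-O9 rises to a double bond. The other fragment is a chain of C6, N5 and N8, with a triple bond between C6 and N5, a positive formal charge on N5 and a negative one on N8. The chain keeps the methyl group at one end and the aryl group at the other.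

The forecaster reasoned that a reactive, charge-separated nitrile imine would put the products above the reactant in electronic energy. The forecaster argued that two strong bonds would be paid for only by the pi bonds of carbon dioxide and the carbon-nitrogen triple bond. Such a step should have a late transition state with both breaking bonds already stretched, and the forecaster inferred a figure for the barrier from the same reasoning. The forecaster expected C6-O9 to stretch further than N8-C7. O9 should already begin to form the second carbon-oxygen double bond of carbon dioxide as it pulls away from C6. The lone pair of N8 should reinforce N8-C7 by delocalization, and the forecaster thought that this bond would stay the shorter of the two.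

Now to the calculation: what follows is electronic energy at ωB97M-V/def2-TZVP on geometries from B3LYP-D3(BJ)/def2-SVP in the gas phase wherever nothing else is named, with each barrier counted from the minimum at the reactant end of the path. For the whole step the calculation finds a 44.6 kcal/mol reaction energy in electronic energy between the minima at the two ends of the path at ωB97M-V/def2-TZVP//B3LYP-D3(BJ)/def2-SVP in the gas phase. The step then demands a 59.4 kcal/mol barrier in electronic energy above the minimum at the reactant end of the path at ωB97M-V/def2-TZVP//B3LYP-D3(BJ)/def2-SVP in the gas phase. The blind forecast of 40.0 kcal/mol for the barrier in electronic energy above the minimum at the reactant end of the path at ωB97M-V/def2-TZVP//B3LYP-D3(BJ)/def2-SVP in the gas phase came out 19.4 kcal/mol too low.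

The geometry comes next, bond by bond. The optimised reactant has C6-O9 at 1.36 Å at the reactant end of the path, and the transition state has C6-O9 at 2.31 Å at the transition state. The forecast of 2.05 Å for C6-O9 came out 0.26 Å too short. On the nitrogen side the reactant has N8-C7 at 1.38 Å at the reactant end of the path, and the transition state has N8-C7 at 1.75 Å at the transition state. The forecast of 1.85 Å for N8-C7 came out 0.10 Å too long, which counts as a hit.

There remains the question of how far the bonds have come, and for that, by bond order is meant the Wiberg bond order in the IAO basis, by charge the IAO charge, at B3LYP-D3(BJ)/def2-SVP. The two breaking bonds stand at a C6-O9 bond order of 0.14 at the transition state and an N8-C7 bond order of 0.55. The same geometry shows a C6-N5 bond order of 2.24, a C7-O9 bond order of 1.61 and an N5-N8 bond order of 1.24. The charges at the ring oxygen are -0.30 e on O9 at the reactant end of the path and -0.50 e on O9 at the transition state. Beside them stand -0.05 e on N8 at the reactant end of the path and -0.14 e on N8 at the transition state. C6-O9 stands at 87% of its change in bond order, and N8-C7 stands at 53% of its change in bond order. On average the two breaking bonds stand at 70% of their change in bond order. The blind forecast that the transition state would be late holds: the saddle point is late.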